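`C[Si](C)(C)[N:3]=[N+:5]=[N-:8].CC[C:4]#[CH:6]>>CC[c:4]1[n:3]([Si](C)(C)C)[n:5][n:8][cH:6]1`

`C[Si](C)(C)[N:3]=[N+:5]=[N-:8].Cl[C:4]#[CH:6]>>C[Si](C)(C)[n:3]1[n:5][n:8][cH:6][c:4]1Cl`

The two reactions drawn here belong to one class: read from left to right, each is a 1,3-dipolar cycloaddition of an azide to an alkyne.

The single change between the two structures is the group on C4: the ethyl member carries an ethyl group there, the chloro member a chlorine atom. All remaining atoms are common to the two reactions. The azide is trimethylsilyl azide, a chain of three nitrogen atoms in which N3 bears the silicon, N5 is the central atom with the formal positive charge, and N8 is the terminal atom with the formal negative charge. The alkyne is terminal: C6 bears a hydrogen, and C4 is the substituted carbon, joined to C6 by the triple bond. In both members two bonds form, N3-C4 and N8-C6, and as drawn none breaks. The changed group stands directly on C4, a reacting atom that gains a bond. Each product is a triazole, a five-membered ring of three nitrogen atoms and two carbon atoms. N3-N5, N5-N8 and C4-C6 all stand in that ring. The silicon remains on N3, C6 retains its hydrogen, and the ethyl group or the chlorine atom stands on C4, the ring neighbour of N3.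

Each structure is optimised at B3LYP-D3(BJ)/def2-SVP, and the harmonic frequencies are computed on it at the same level; the zero of both barriers is the separated molecules; gaps of 1.0 kcal/mol or less are left uncalled; all barriers here come from one level, B3LYP-D3(BJ)/def2-SVP, in the gas phase; for the free energies every molecule counts as an ideal gas at 1 atm and 298.15 K; at the saddle point the two molecules move as one: of two molecules' translation and rotation only one molecule's is left, and the free energy counts that loss where the electronic energy does not.

In electronic energy the calculation gives 17.3 kcal/mol for the ethyl member and 15.5 kcal/mol for the chloro member: the two lie 1.8 kcal/mol apart, and the chloro member has the lower barrier.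

The ethyl member's barrier stands at 30.2 kcal/mol and the chloro member's at 27.1 kcal/mol in free energy: the two lie 3.1 kcal/mol apart, and the chloro member has the lower barrier.

The ethyl member's barrier moves by +12.9 kcal/mol from electronic energy to free energy, the chloro member's by +11.6 kcal/mol: the gap (the chloro member's barrier less the ethyl member's) goes from -1.8 kcal/mol to -3.1 kcal/mol and so moves by 1.3 kcal/mol.

For the 420 pairs counted in this class, which 327 reactions make up, the sizes of the moves have these medians: 12.5 kcal/mol for a barrier, 0.5 kcal/mol for a gap; for eight of ten gaps the move is 1.0 kcal/mol or less; 226 of the pairs have a gap that is called in electronic energy: in free energy the order is kept in 165 of these, turned round in 3 and too close to call in 58; the count holds this pair too.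

When a further pair of the class is taken up, take the gap in electronic energy as the estimate of the gap in free energy, usually to within 1.0 kcal/mol; against a gap's 0.5 kcal/mol, a barrier's own median move is 12.5 kcal/mol: twice as much or more; these numbers are on the change of the kind of energy alone, not on how true the harmonic treatment is.

With 1.3 kcal/mol, the move of this pair's gap lies beyond the 1.0 kcal/mol that eight of ten keep; the chloro member has the lower barrier in electronic energy and in free energy alike: the order holds.

How often such an estimate holds was counted on some computed cases of the class; for further cases it may hold less often.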